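Start with what sits on the reacting atoms. One partner, `Clc1ccccc1-[c:10]1[n:4][n:5][cH:2][n:6][n:1]1`, is a six-membered ring of four nitrogens and two carbons. One ring carbon, C10, carries a chlorophenyl ring with its chlorine on the carbon next to the point of attachment, and the other ring carbon, C2, carries hydrogen alone. The other partner, `[CH:3]#[C:8]OC`, is a terminal alkyne: C8 carries the methoxy group and C3 carries hydrogen.

The step as drawn is `Clc1ccccc1-[c:10]1[n:4][n:5][cH:2][n:6][n:1]1.CO[C:8]#[CH:3]>>CO[C:8]1=[CH:3][C@H:2]2[N:5]=[N:4][C@:10]1(c1ccccc1Cl)[N:1]=[N:6]2`. The step drawn here, read from left to right, is a Diels-Alder reaction of an azine with an alkyne. Two bonds form, C10-C8 and C2-C3. In the drawn product C10 and C2 are the bridgehead carbons of a bicyclic skeleton, joined by three two-atom bridges: C8-C3, N4-N5 and N1-N6, each drawn as a double bond.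

The forecaster reasoned that the methoxy group pushes electron density onto C3, which should make C3 the nucleophilic end of the alkyne. The forecaster reasoned that C2 is the accessible and electrophilic ring carbon, while C10 should suffer from its aryl ring. C2-C3 should therefore change before C10-C8 along the path. The forecaster expected the bonds to change in one stage, with no intermediate on the way. The transition state would be central, midway between the reactants and the bicyclic product. The forecaster reasoned that a strongly activated alkyne and a good acceptor ring should keep the barrier above the complex of the partners down.

The path comes next. What follows is electronic energy at B3LYP-D3(BJ)/def2-SVP in the gas phase, with each barrier counted from the complex of the two partners, wherever nothing else is named. By bond order is meant the Wiberg bond order in the IAO basis. Take C10-C8 and C2-C3: the point at 25% of the stretch of the path in which the bonds change has an electronic energy at B3LYP-D3(BJ)/def2-SVP in the gas phase of 15.8 kcal/mol above the complex of the two partners, with 2.64 Å for C10-C8 (bond order 0.11), 2.09 Å for C2-C3 (0.32).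

Where does the transition state lie? 34% of the stretch of the path in which the bonds change lies before the transition state. The blind forecast that the transition state would be central does not hold: judged by how far the bond changes have come at the transition state, 29% on average (under 40% early, over 60% late), the transition state is early; the per cent of the stretch says where it lies on the way, which is another measure.

How high is that saddle point? The calculation gives a 20.8 kcal/mol barrier at ωB97M-V/def2-TZVP//B3LYP-D3(BJ)/def2-SVP in the gas phase, in electronic energy, above the complex of the two partners, and the path itself carries a 16.9 kcal/mol barrier at B3LYP-D3(BJ)/def2-SVP in the gas phase, in electronic energy, above the complex of the two partners. The blind forecast of 13.0 kcal/mol for the barrier in electronic energy above the complex of the two partners at B3LYP-D3(BJ)/def2-SVP in the gas phase lies 3.9 kcal/mol under the calculated value.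

Do C10-C8 and C2-C3 change together or one after the other? The blind forecast that C2-C3 would change before C10-C8 along the path holds: along the path C10-C8 lags behind C2-C3. In numbers, C2-C3 is half changed at 38% of the stretch of the path in which the bonds change, and C10-C8 is half changed at 68% of that stretch. At the transition state, C10-C8 is less advanced than C2-C3. As for the form of the path, the blind forecast that the path would run in one stage holds: along the path the bonds change in one stage.

Look again at C10-C8 and C2-C3: the point at 98% of the stretch of the path in which the bonds change has an electronic energy at B3LYP-D3(BJ)/def2-SVP in the gas phase of 28.6 kcal/mol below the complex of the two partners, with 1.62 Å for C10-C8 (bond order 0.90), 1.51 Å for C2-C3 (1.01). The path goes on beyond the point at 98% of that stretch: the energy there is still 6.7 kcal/mol above the minimum at the product end of the path. The step carries a -35.3 kcal/mol reaction energy at B3LYP-D3(BJ)/def2-SVP in the gas phase, in electronic energy, between the minima at the two ends of the path.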